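`O=[C:9]1[O:6][CH2:1][CH:8]=[CH:4][C@@H:5]1c1ccncc1>>O=[C:9]=[O:6].c1cc(/[CH:5]=[CH:4]/[CH:8]=[CH2:1])ccn1`

`CC(C)(C)[C@H:5]1[CH:4]=[CH:8][CH2:1][O:6][C:9]1=O>>CC(C)(C)/[CH:5]=[CH:4]/[CH:8]=[CH2:1].O=[C:9]=[O:6]`

Read from left to right, both reactions drawn here are of one class: each is a retro-hetero-Diels-Alder loss of carbon dioxide from a 3,6-dihydro-2-pyranone to a diene.

The single change between the two structures is the group on C5: the 4-pyridyl member has a pyridine ring there, joined through the ring carbon opposite its nitrogen, and the tert-butyl member has a quaternary carbon bearing three methyl groups. Everything else in the drawings is the same. Each reactant is a six-membered cyclic ester with one ring double bond. Going round the ring: C9 is the carbonyl carbon, O6 the ring oxygen, C1 a methylene, C8 and C4 the two carbons of the double bond, and C5 the ring carbon bonded to C9. Two bonds break in each reaction, C5-C9 and C1-O6. C5, which carries the varied group directly, is an end of the breaking C5-C9 bond. C4-C8 drops to a single bond. C5-C4 and C8-C1 each rise to a double bond, and O6-C9 rises to a double bond too. C9 departs with O6 and the carbonyl oxygen as carbon dioxide. The other product is an open-chain diene running from C5 to the methylene end at C1, drawn trans at C5-C4, with the varied group still on C5.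

Both levels are asked on one set of geometries, optimised at B3LYP-D3(BJ)/def2-SVP; all barriers here are electronic energies in the gas phase; both members' barriers are counted from the reactant at its lowest located minimum; two barriers that lie 1.0 kcal/mol or less apart count as too close to call.

The 4-pyridyl member's barrier stands at 37.8 kcal/mol and the tert-butyl member's at 40.6 kcal/mol at B3LYP-D3(BJ)/def2-SVP; between the two lies a gap of 2.8 kcal/mol, the 4-pyridyl member being the lower.

The barriers at ωB97M-V/def2-TZVP are 43.4 kcal/mol for the 4-pyridyl member and 46.0 kcal/mol for the tert-butyl member: the two lie 2.6 kcal/mol apart, and the 4-pyridyl member has the lower barrier.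

Going from B3LYP-D3(BJ)/def2-SVP to ωB97M-V/def2-TZVP, the barrier of the 4-pyridyl member moves by +5.6 kcal/mol, that of the tert-butyl member by +5.4 kcal/mol; the tert-butyl member's barrier less the 4-pyridyl member's makes a gap of +2.8 kcal/mol before the change and of +2.6 kcal/mol after, a move of 0.2 kcal/mol.

Taking the counted pairs of the class together, 387 pairs of 306 reactions, the same change of level moves a barrier by 5.7 kcal/mol in the median and a pair's gap by 0.6 kcal/mol, sizes without sign; eight of ten gaps move by 1.3 kcal/mol or less; counted over the 267 pairs whose gap is called at B3LYP-D3(BJ)/def2-SVP: the same order at ωB97M-V/def2-TZVP in 226, the other order in none, too close to call in 41; this pair is among those counted.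

As for a further pair of this class, carry the gap over from B3LYP-D3(BJ)/def2-SVP to ωB97M-V/def2-TZVP unchanged and allow 1.3 kcal/mol, which covers eight cases of ten; a barrier by itself moves by 5.7 kcal/mol in the median, at least twice as far as a gap (0.6 kcal/mol); none of these numbers says how accurate either level is.

Here the gap moves by 0.2 kcal/mol and so lies within the 1.3 kcal/mol that eight of ten keep; the order of the two holds, with the 4-pyridyl member the lower at B3LYP-D3(BJ)/def2-SVP as at ωB97M-V/def2-TZVP.

How often such an estimate holds was counted on some computed cases of the class; for further cases it may hold less often.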